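`CC[n:6]1[n:7][c:2](-c2ccc(C(=O)OC)cc2)[o:3][c:8]1=O`

Notes to self, reading the substituents off the drawing: an ethyl group sits on N6, a benzene ring sits on C2 with a methyl ester at its para position, and C8 carries an exocyclic carbonyl oxygen, while N7 and O3 carry no substituent. The step as drawn: `CC[n:6]1[n:7][c:2](-c2ccc(C(=O)OC)cc2)[o:3][c:8]1=O>>CC[N-:6][N+:7]#[C:2]c1ccc(C(=O)OC)cc1.O=[C:8]=[O:3]`. As drawn, from left to right, this step is a loss of carbon dioxide from a 1,3,4-oxadiazol-2(3H)-one to a nitrile imine.

Left side, one molecule: a five-membered ring running N6, N7, C2, O3, C8 and back to N6. Written out with localised bonds, the ring's double bond lies between N7 and C2, and C8 is a carbonyl carbon flanked by O3 and N6. This side has no formal charges.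

Right side, two molecules. One is an open chain: N6, with a formal negative charge, is bonded to N7, with a formal positive charge, and N7 is triply bonded to C2. The two charges cancel, and the molecule is neutral overall. C2 now has just two neighbours, N7 and the benzene ring; N6 also has two, N7 and the methylene carbon of the ethyl group. The other molecule is carbon dioxide, built from C8, O3 and the old carbonyl oxygen, with C8 double-bonded to each oxygen.

Two bonds break, C2-O3 and N6-C8, both of them ring bonds, and O3 leaves with C8. No bond forms between atoms that were apart on the left. C8-O3 rises to a double bond. C2-N7, double on the left, is a triple bond on the right.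

The geometries come from B3LYP-D3(BJ)/def2-SVP and stay the same at both levels; all energies are electronic energies in the gas phase; a reaction energy is the difference between the separate, relaxed molecules of the two sides. From B3LYP-D3(BJ)/def2-SVP to B3LYP-D3(BJ)/def2-TZVP this step's reaction energy goes from 49.9 kcal/mol to 42.3 kcal/mol: a shift of -7.6 kcal/mol. For this class (111 counted steps), the shift has a median of -7.5 kcal/mol, eight of ten from -7.9 kcal/mol to -6.9 kcal/mol; among those counted, this step lies inside that span. As to a further step of the class, its reaction energy at B3LYP-D3(BJ)/def2-SVP less 7.5 kcal/mol stands for the one at B3LYP-D3(BJ)/def2-TZVP, allowing 0.6 kcal/mol, as far as that span reaches from the median; such a margin covers the move from one level to the other and says nothing of the error left at the second. Worked on this step, 49.9 kcal/mol less 7.5 kcal/mol makes 42.4 kcal/mol; at B3LYP-D3(BJ)/def2-TZVP the calculation gives 42.3 kcal/mol, 0.1 kcal/mol away, inside the margin. With the geometries unchanged, a better level, ωB97M-V/def2-TZVP, gives this step a reaction energy of +54.8 kcal/mol.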